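Two bonds have to be made in `C[N:6]=[N+:5]=[N-:7].C/[CH:3]=[CH:4]/[N+](=O)[O-]>>C[N:6]1[N:5]=[N:7][C@@H:4]([N+](=O)[O-])[C@@H:3]1C`: N6-C3 and N7-C4. No sigma bond is drawn as breaking. N6 carries a methyl group and N7 is the bare end of the azide, with N5 between them. On the other partner, C3 carries a methyl group and C4 carries the nitro group. N6-N5 drops to a single bond. C3-C4 drops to a single bond as well. In the drawn product, N6, N5, N7, C4 and C3 make a five-membered ring.

The step drawn here, read from left to right, is a 1,3-dipolar cycloaddition of an azide to an alkene.

Where does the calculation place the saddle point of this step? It has a ring of five reacting atoms, and it was optimised at B3LYP-D3(BJ)/def2-SVP, as were the minima on both sides. Every other level here is a single point on those geometries. How high is the barrier at each level, what is the reaction energy at each, and how far does each single point stand from the geometry's own level?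

Take the barrier. The setting, unless another is named: electronic energy, B3LYP-D3(BJ)/def2-SVP, the gas phase, with a barrier measured from the separated molecules. The optimisation itself yields a 10.4 kcal/mol barrier at B3LYP-D3(BJ)/def2-SVP in the gas phase, in electronic energy, above the separated molecules. The next single point gives a 12.2 kcal/mol barrier at M06-2X/6-31G(d)//B3LYP-D3(BJ)/def2-SVP in the gas phase, in electronic energy, above the separated molecules. With the basis set changed, the calculation arrives at a 17.0 kcal/mol barrier at M06-2X/def2-TZVP//B3LYP-D3(BJ)/def2-SVP in the gas phase, in electronic energy, above the separated molecules. The last single point, with another functional again, comes out at a 9.8 kcal/mol barrier at PBE0-D3(BJ)/def2-SVP//B3LYP-D3(BJ)/def2-SVP in the gas phase, in electronic energy, above the separated molecules.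

Now the other end of the path, where the ring of the product is closed. The optimised structures themselves give a reaction energy of -26.3 kcal/mol at B3LYP-D3(BJ)/def2-SVP in the gas phase, in electronic energy, between the separate, relaxed molecules of the two sides. The next single point has a reaction energy of -32.5 kcal/mol at M06-2X/6-31G(d)//B3LYP-D3(BJ)/def2-SVP in the gas phase, in electronic energy, between the separate, relaxed molecules of the two sides. After the change of basis set comes a reaction energy of -25.5 kcal/mol at M06-2X/def2-TZVP//B3LYP-D3(BJ)/def2-SVP in the gas phase, in electronic energy, between the separate, relaxed molecules of the two sides. The last single point yields a reaction energy of -33.9 kcal/mol at PBE0-D3(BJ)/def2-SVP//B3LYP-D3(BJ)/def2-SVP in the gas phase, in electronic energy, between the separate, relaxed molecules of the two sides.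

That leaves the barrier shifts, taken in the same order of levels. For the first single point, set against B3LYP-D3(BJ)/def2-SVP, M06-2X/6-31G(d)//B3LYP-D3(BJ)/def2-SVP raises the barrier, counted from the separated molecules, by 1.8 kcal/mol; both barriers are in electronic energy in the gas phase. For the second, set against B3LYP-D3(BJ)/def2-SVP, M06-2X/def2-TZVP//B3LYP-D3(BJ)/def2-SVP raises the barrier, counted from the separated molecules, by 6.6 kcal/mol; both barriers are in electronic energy in the gas phase. And for the third, set against B3LYP-D3(BJ)/def2-SVP, PBE0-D3(BJ)/def2-SVP//B3LYP-D3(BJ)/def2-SVP moves the barrier, counted from the separated molecules, by 0.6 kcal/mol: the two values count as about the same; both barriers are in electronic energy in the gas phase.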